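`CC[C@H:9]1[O:1][C:8](=O)[C:5]1(C)C>>CC[CH:9]=[C:5](C)C.O=[C:8]=[O:1]`

`C[C:5]1(C)[C:8](=O)[O:1][C@@H:9]1c1ccncc1>>C[C:5](C)=[CH:9]c1ccncc1.O=[C:8]=[O:1]`

The two reactions shown share their class: either one, taken from left to right as drawn, is a loss of carbon dioxide from a beta-lactone ([2+2] cycloreversion to an alkene).

The single change between the two structures is the group on C9: the ethyl member carries an ethyl group there, the 4-pyridyl member a 4-pyridyl group. The left-hand side of each reaction is one molecule, a beta-lactone built on a four-membered ring. O1 links C9 to the carbonyl carbon C8, and C5 joins C8 to C9. The right-hand side holds two molecules, an alkene and carbon dioxide. Two bonds break, C5-C8 and C9-O1, and the ring is gone. C5-C9 rises to a double bond, which is the carbon-carbon double bond of the alkene. O1-C8 rises to a double bond as well, and C8 with its two oxygen atoms makes up the carbon dioxide. On the left-hand side the changed group sits on C9, a ring carbon bonded to O1 and C5, directly on an atom whose bonds change. On the right-hand side it sits on the same atom, now an alkene carbon double-bonded to C5, and the carbon dioxide carries no part of it.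

The same structures, optimised at B3LYP-D3(BJ)/def2-SVP, are used for both kinds of energy, and the harmonic frequencies come from that level; for both members the reaction energy is taken between the separate, relaxed molecules of the two sides, right-hand side less left-hand side; two reaction energies within 1.0 kcal/mol of each other are too close to call; otherwise the more negative one is named as the lower; neither the level nor the medium changes: each number is a reaction energy at B3LYP-D3(BJ)/def2-SVP in the gas phase; each free energy is that of ideal gases at 1 atm and 298.15 K; both reactions split one molecule into two; the entropy gained with the new free motion enters only the free energy, with a minus sign.

For the reaction energy in electronic energy the calculation returns -7.7 kcal/mol for the ethyl member and -10.9 kcal/mol for the 4-pyridyl member; the two differ by 3.2 kcal/mol, with the 4-pyridyl member the lower.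

In free energy, -22.3 kcal/mol is computed as the reaction energy of the ethyl member, -24.7 kcal/mol as that of the 4-pyridyl member; the 4-pyridyl member's reaction energy is the lower of the two, by 2.4 kcal/mol.

The difference, the 4-pyridyl member's reaction energy less the ethyl member's, is what a formal exchange would cost or give: the 4-pyridyl member's reaction forwards together with the ethyl member's backwards.

The ethyl member's reaction energy shifts by -14.6 kcal/mol between electronic energy and free energy; the 4-pyridyl member's shifts by -13.8 kcal/mol; the difference reads -3.2 kcal/mol in electronic energy and -2.4 kcal/mol in free energy and so changes by 0.8 kcal/mol.

From 106 reactions of this class 196 pairs were formed and counted: the median sizes are 13.7 kcal/mol for the shift of a reaction energy and 0.4 kcal/mol for the change of a difference; in eight pairs out of ten the change stays at 0.7 kcal/mol or less; a lower member can be named in electronic energy in 140 pairs: in free energy the same member is lower in 133, the other in none, and the call is too close in 7; that count includes this pair.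

In the case of one more pair from this class, the difference in free energy can be put equal to the one in electronic energy, a rule that is off by 0.7 kcal/mol or less eight times out of ten; in 133 of the 140 ranked pairs the lower member stays the same; single reaction energies are shifted at least twice as much, 13.7 kcal/mol against 0.4 kcal/mol in the median; what is measured is the change of the kind of energy, not the error of the harmonic treatment.

This pair's own difference changes by 0.8 kcal/mol between the two settings, outside the rule's 0.7 kcal/mol; the 4-pyridyl member stays the lower member, in electronic energy and in free energy.

How often such an estimate holds was counted on some computed cases of the class; for further cases it may hold less often.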